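Let us put the step on the board as drawn: `CS/[CH:3]=[CH:8]/[CH:9]=[CH2:5].COC(=O)C[CH:7]=[O:6]>>COC(=O)C[C@H:7]1[CH2:5][CH:9]=[CH:8][C@@H:3](SC)[O:6]1`. We start with what stands on the reacting atoms. On the four-carbon chain, a methylthio group sits on C3, at one end of the diene, and the other end, C5, is a methylene end carrying hydrogens alone. C8 and C9 lie between them, each with one hydrogen. In the second molecule, C7 is an aldehyde carbon double-bonded to O6, and next to C7 stands a methylene group that leads on to the ester group.

Now we compare the two sides. C5-C7 forms and C3-O6 forms, and these two new bonds close a six-membered ring in the product. C3 now holds both O6 and the sulfur. C5-C9 and C8-C3 drop to single bonds, C7-O6 drops to a single bond, and C9-C8 rises to a double bond. The step drawn here, read from left to right, is a hetero-Diels-Alder reaction of a diene with a heterodienophile.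

The calculation optimises the saddle point and the minima on both sides at B3LYP-D3(BJ)/def2-SVP, and every other level here is a single point on those geometries. At the saddle point, the reacting atoms form a ring of six atoms, and the shape is endo. How high is this barrier, and how far does the number differ from level to level?

Our convention for this board: unless something else is named, barriers are counted from the separated molecules and given in electronic energy, in the gas phase, at B3LYP-D3(BJ)/def2-SVP. We take the other two levels in turn, beginning with the shifts. Going from B3LYP-D3(BJ)/def2-SVP to M06-2X/def2-TZVP//B3LYP-D3(BJ)/def2-SVP, in electronic energy in the gas phase, raises the barrier, counted from the separated molecules, by 6.2 kcal/mol. For the remaining level, going from B3LYP-D3(BJ)/def2-SVP to ωB97X-D/6-311+G(d,p)//B3LYP-D3(BJ)/def2-SVP, in electronic energy in the gas phase, raises the barrier, counted from the separated molecules, by 5.0 kcal/mol.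

Now for the barriers themselves: on the geometries optimised at B3LYP-D3(BJ)/def2-SVP, the saddle point's and those of the minima on both sides, the barrier in electronic energy above the separated molecules in the gas phase comes to 12.0 kcal/mol at B3LYP-D3(BJ)/def2-SVP, 18.2 kcal/mol at M06-2X/def2-TZVP and 17.0 kcal/mol at ωB97X-D/6-311+G(d,p).

The step as a whole still has to go on the board. For the ring product we write down a -30.2 kcal/mol reaction energy at B3LYP-D3(BJ)/def2-SVP in the gas phase, in electronic energy, between the separate, relaxed molecules of the two sides. Beside it goes a -29.6 kcal/mol reaction energy at M06-2X/def2-TZVP//B3LYP-D3(BJ)/def2-SVP in the gas phase, in electronic energy, between the separate, relaxed molecules of the two sides. Next comes a -28.5 kcal/mol reaction energy at ωB97X-D/6-311+G(d,p)//B3LYP-D3(BJ)/def2-SVP in the gas phase, in electronic energy, between the separate, relaxed molecules of the two sides.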